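`[Pd+:6](<-[OH:3][B-:2]([c:5]1ccc(cc1)F)(O)O)([c:4]1cccnc1/C=C/S(c1ccccc1F)(=O)=O)<-[P:1](c1ccccc1)(c1ccccc1)c1ccccc1`

The fluorophenyl ring sits on boron B2 through C5, and the pyridyl ring sits on palladium Pd6 through C4, with a vinyl sulfone on the ring carbon between C4 and the ring nitrogen. Take the step as drawn: `[Pd+:6](<-[OH:3][B-:2]([c:5]1ccc(cc1)F)(O)O)([c:4]1cccnc1/C=C/S(c1ccccc1F)(=O)=O)<-[P:1](c1ccccc1)(c1ccccc1)c1ccccc1>>[Pd:6]([c:5]1ccc(cc1)F)(<-[OH:3][B:2](O)O)(<-[P:1](c1ccccc1)(c1ccccc1)c1ccccc1)[c:4]1c(nccc1)/C=C/S(=O)(=O)c1c(F)cccc1`

The step is the transmetalation of an aryl boronate to palladium. Pd6 also holds O3, a hydroxyl oxygen of the borate, and the drawing puts a positive charge on the metal and a negative one on B2. Pd6 carries triphenylphosphine through P1. Boron B2 holds C5 and three oxygens, O3 among them. The drawing leaves it out, but C5 bridges B2 and Pd6 from the start. The bond Pd6-C5 is completed, and C5-B2 is lost. After the step palladium holds both aryl carbons, P1 and O3, and B2 holds three oxygens. The source of the structures and energies is a neural network potential named OrbMol v2.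

The forecaster, who saw the drawing and no number, began from the four-membered ring through Pd6, O3, B2 and C5, and judged it preorganised, with C5 already leaning on the metal opposite P1. The forecaster reasoned that four-coordinate anionic boron made the C5-B2 bond electron-rich and polarised toward carbon, ready for delivery to an electrophilic metal. The electron-poor vinyl sulfone was taken to sharpen the electrophilic character of palladium a little, while the para fluorine was thought to cost the aryl group only a little nucleophilicity. The forecaster therefore looked for a modest barrier, paid mainly through ring strain and the cost of bringing a carbon in across from P1. The saddle was pictured as a carbon bridging palladium and boron, with Pd6-C5 almost formed and C5-B2 well stretched. A clearly downhill step was then predicted, as a cationic metal and an anionic borate collapsed to neutral palladium and neutral boric acid and a strong metal-aryl bond formed, offset by the lost boron-carbon bond and by O3 becoming a weak donor opposite C4.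

Here is what came out. The potential approximates ωB97M-V with def2-TZVPD. At the transition state the four atoms on Pd6 pair off, C5 across from P1 and O3 across from C4. At the transition state Pd6-C5 comes to 2.16 Å; it is 2.32 Å before the step and 2.04 Å after the step. For the forming bond at the transition state the forecast came to 2.22 Å, 0.06 Å too long. C5-B2 runs from 1.66 Å before the step to 2.00 Å at the saddle. The guess for the breaking bond at the transition state, 1.90 Å, ended up 0.10 Å too short. Before the step the angle Pd6-C5-B2 is 86°, at the transition state 76°. Pd6-C4 is 1.98 Å at all three points. The angle C4-Pd6-O3 reads 170° at the transition state, against 175° before the step and 171° after the step. The boron end reads as follows. The sum of the three oxygen-boron-oxygen angles at B2 reads 341° in the transition structure, against 329° before the step and 360° after the step. At the saddle point B2-O3 comes to 1.47 Å; it is 1.54 Å before the step and 1.39 Å after the step.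

Values are gas-phase electronic energy, measured from the starting minimum. The path runs through a saddle point 11.6 kcal/mol above the start. The barrier belongs to a single starting conformer. For the barrier the forecast stood at 9.0 kcal/mol, 2.6 kcal/mol too low. The end lies 3.2 kcal/mol below the start. On end minus start the forecaster said -20.0 kcal/mol, which is 16.8 kcal/mol too low. The end faces a return barrier of 14.8 kcal/mol. No further arrangement of the groups round palladium was computed.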